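`O=[C:7]1[CH:4]=[C:3](Cl)[C@H:2]1c1cccnc1`

C7-C2 breaks, C7-C4 rises to a double bond, C3-C2 rises to a double bond, and C4-C3 drops to a single bond: that is the whole of the change in `O=[C:7]1[CH:4]=[C:3](Cl)[C@H:2]1c1cccnc1>>O=[C:7]=[CH:4]/[C:3](Cl)=[CH:2]/c1cccnc1`. No connection appears between atoms that were apart in the reactant, and the one bond lost is a ring bond.

The reactant, `O=C1C=C(Cl)[C@H]1c1cccnc1`, is a four-membered cyclic ketone with one double bond in the ring. Reading round that ring in the labelled drawing, `O=[C:7]1[CH:4]=[C:3](Cl)[C@H:2]1c1cccnc1`, one passes from the carbonyl carbon C7 to C4, a ring carbon with one hydrogen, then across the ring double bond to C3, which carries the chlorine, then to C2, and from there back to C7. C2 is the saturated ring carbon. It carries one hydrogen and a pyridine ring, and it is a stereocentre. The pyridine ring is joined through a carbon that has one further ring carbon between it and the nitrogen. The carbonyl oxygen and the chlorine therefore stand on the two ring atoms that flank C2.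

The product, `O=C=C/C(Cl)=C/c1cccnc1`, is an open chain, `O=[C:7]=[CH:4]/[C:3](Cl)=[CH:2]/c1cccnc1`, built from the same four carbons. It is a ketene: the oxygen remains on C7, and C7 is doubly bonded to C4. C4 keeps its hydrogen and is joined to C3, which keeps the chlorine. C2 keeps its hydrogen and the pyridine ring; now an alkene carbon, it is no stereocentre in the product. The pyridine ring stands at the end of the chain opposite the oxygen, and the chlorine stands on an inner carbon of that chain. As drawn, the alkene of the product has the pyridine ring on the side opposite C4 and on the same side as the chlorine.

This reaction's class has a card, which rests on 45 reactions of our own computing; each is, as drawn, an electrocyclic ring opening of a cyclobutenone to a vinylketene, and has a path that joins its two ends; all of them lie outside the larger kinds of reactant in this class, and have an aryl or hetaryl group as their varied group. A barrier counts from the minimum at the reactant end of the path; all energies are electronic, at ωB97M-V/def2-TZVP//B3LYP-D3(BJ)/def2-SVP in the gas phase. The card's barriers have a median of 26.0 kcal/mol; eight of ten lie between 21.7 kcal/mol and 32.7 kcal/mol. The card's test on itself: each member is left out in turn and given the median of the others; the mean absolute error is 3.2 kcal/mol, and 42% of the estimates lie within two kcal/mol. For this reaction the estimate, the median of the other members, is 26.0 kcal/mol. Its calculated barrier is 23.3 kcal/mol. Against the card's middle eight tenths this barrier lies inside the span. The estimate missed by 2.7 kcal/mol, too high; that is about as large as the card's mean error of 3.2 kcal/mol. At the saddle point, C7-C2: between 2.09 Å and 2.17 Å in eight of ten of the card's reactions, 2.13 Å by the card's estimate, 2.13 Å in the calculation. By how far its bonds have changed, this is a central transition state.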